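The bonds to be made and broken can be read from the labelled reaction `CC[C@H:2](C[Si](C)(C)C)[C:9](=O)[N:5]=[N+:7]=[N-:3]>>CC[C@H:2](C[Si](C)(C)C)[N:5]=[C:9]=O.[N:7]#[N:3]`. As drawn, from left to right, this step is a Curtius rearrangement. The product side has one new bond, C2-N5, and has lost two, C2-C9 and N5-N7. The left side holds a single molecule, the acyl azide `CC[C@H:2](C[Si](C)(C)C)[C:9](=O)[N:5]=[N+:7]=[N-:3]`. Its three nitrogen atoms form an unbranched chain, N5, N7 and N3, attached through N5 to the carbonyl carbon C9. As drawn, N7 carries a positive formal charge and N3 a negative one. C9 is bonded to C2, a stereocentre that also bears a hydrogen, an ethyl group and a methylene carbon carrying the trimethylsilyl group. The right side holds two molecules. One is the isocyanate `CC[C@H:2](C[Si](C)(C)C)[N:5]=[C:9]=O`, in which N5 links C2 to C9. C9-N5, a single bond in the azide, rises to a double bond in the isocyanate, where C9 also keeps its double bond to oxygen. The other is dinitrogen `[N:7]#[N:3]`, made up of N7 and N3. N7-N3, drawn double in the azide, is a triple bond in dinitrogen, and neither atom carries a formal charge there. C2 has the same chirality mark on both sides, with N5 drawn in the place that C9 holds in the azide. A single level serves throughout, B3LYP-D3(BJ)/def2-SVP in the gas phase, for geometries and harmonic frequencies too; both reaction energies are differences between the separate, relaxed molecules of the two sides, product side less reactant side; the class is one in which one molecule becomes two; free energies are for ideal gases at 298.15 K, each species at 1 atm. For this step the calculation gives a reaction energy of -44.4 kcal/mol in electronic energy and of -57.4 kcal/mol in free energy: its correction is -13.0 kcal/mol. By itself the entropy term is -11.5 kcal/mol: each of the two products has translation and rotation of its own, where the one reactant had a single share; the rest of the correction, -1.5 kcal/mol, is zero-point energy and thermal enthalpy. Whatever the class, over 8,144 computed steps in which one molecule becomes two, the largest with 24 non-hydrogen atoms, the corrections have their median at -15.1 kcal/mol; -17.1 kcal/mol to -13.3 kcal/mol holds four in five; for a step whose class is not counted, that gives: electronic reaction energy less 15.1 kcal/mol, margin 2.0 kcal/mol. That margin comes from the steps counted, most of which lose a small molecule, and does not hold for every class: many steps that split a molecule take off about 18 kcal/mol. Within the class, over 224 counted steps, the correction has its median at -12.7 kcal/mol; -13.3 kcal/mol to -12.0 kcal/mol holds four of five; this step's own correction lies inside that range. For a further step of the class: take 12.7 kcal/mol off its electronic reaction energy to obtain the one in free energy; margin 0.7 kcal/mol, that range's farthest reach from its median; such a margin covers the correction alone and says nothing of how accurate either reaction energy is. For this step the count of molecules alone leads to -59.5 kcal/mol, the calculation to -57.4 kcal/mol: a gap of 2.1 kcal/mol, outside the count's margin of 2.0 kcal/mol. The class's rule on this step: -44.4 kcal/mol less 12.7 kcal/mol gives -57.1 kcal/mol, 0.3 kcal/mol from the computed -57.4 kcal/mol, inside the class's margin of 0.7 kcal/mol; of the two the class's rule lands nearer. This step's electronic reaction energy is better taken from ωB97M-V/def2-TZVP, which on the same geometries gives -53.4 kcal/mol.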